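In `C[C:8](C#N)=[N+:9]=[N-:7].COC[N:4]=[CH2:3]>>COC[N:4]1[N:7]=[N:9][C@@:8](C)(C#N)[CH2:3]1` the two bonds to be made are C8-C3 and N7-N4, and none has to be broken: C8-N9 and C3-N4 each drop to a single bond. As drawn, from left to right, this step is a 1,3-dipolar cycloaddition of a diazo compound to an imine. The diazo compound is drawn as a chain of three atoms, C8, N9 and N7, joined by two double bonds, with the formal positive charge on N9 and the formal negative charge on N7. C8 bears a methyl group and a cyano group. In the imine, C3 is a methylene end with two hydrogens, and N4 bears a methoxymethyl group. C8 and N7 are the two ends of the chain; C3 and N4 are the two ends of the imine double bond. The product contains a new five-membered ring and carries no formal charges. C8 is now a stereocentre with its methyl and cyano groups, N9 and C3 as substituents, and C3 is a ring methylene. N4 bears C3, N7 and the methoxymethyl group, and N7 and N9 are joined by a double bond. On geometries from B3LYP-D3(BJ)/def2-SVP throughout: electronic energies in the gas phase, with barriers from the separated molecules. This step's barrier reads 13.1 kcal/mol at B3LYP-D3(BJ)/def2-SVP and 15.9 kcal/mol at B3LYP-D3(BJ)/def2-TZVP, a move by +2.8 kcal/mol. The moves of 68 steps computed alike in its class have the median +3.3 kcal/mol; eight of ten are found in the span from +2.3 kcal/mol to +4.8 kcal/mol: this step lies inside that span. Take what B3LYP-D3(BJ)/def2-SVP gives for the barrier of a next step computed alike, add the class's median, and the result estimates the B3LYP-D3(BJ)/def2-TZVP barrier within an allowance of 1.5 kcal/mol: among the steps counted the allowance covered eight of ten or more. Before anything is added, this step's two barriers stand 2.8 kcal/mol apart; with the median added the sum reads 16.4 kcal/mol and misses by 0.5 kcal/mol: within the allowance. This step does not belong to the 68 steps counted.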